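`C=[C:9]=[C:4](C)[C:5]1(C)C=[CH:3]1`

I start with the bonds. C3-C9 forms. C5-C3 breaks. I read them off the labelled reaction, `C=[C:9]=[C:4](C)[C:5]1(C)C=[CH:3]1>>C=[C:9]1[C:4](C)=[C:5](C)C=[CH:3]1`.

In the reactant `C=[C:9]=[C:4](C)[C:5]1(C)C=[CH:3]1`, C5 is the ring carbon of a three-membered ring and carries a methyl group. C3 is one of the two doubly bonded carbons of that ring. C4 hangs on C5 and bears a methyl group of its own. C9 is the middle carbon of the allene, with a methylene end beyond it.

Now I follow the atoms. C3 lets go of C5 and takes hold of C9. C3 keeps its other ring neighbour, and that neighbour keeps C5. So the three-membered ring opens and a five-membered ring closes in the product `C=[C:9]1[CH:3]=C[C:5](C)=[C:4]1C`. In the drawing, C5-C4 rises to a double bond. C4-C9 drops to a single bond. The methylene end stays doubly bonded to C9, outside the new ring.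

At the saddle point the reacting atoms C3, C9, C4 and C5 form a ring of four atoms.

The saddle point and the minima on both sides were optimised at B3LYP-D3(BJ)/def2-SVP. Every other level is a single point on those structures.

What is open? How high is the climb at the level of the geometries? What does each of the other levels give for it? What do they give for the reaction energy? Which way does each change of level move the barrier?

I need a convention: unless something else is named, an energy here is an electronic energy at B3LYP-D3(BJ)/def2-SVP in the gas phase, and a barrier is counted from the minimum at the reactant end of the path.

Barriers come now. Keeping the structures of the saddle point and of the minima on both sides as B3LYP-D3(BJ)/def2-SVP gave them, the barrier in electronic energy above the minimum at the reactant end of the path in the gas phase is 39.3 kcal/mol at B3LYP-D3(BJ)/def2-SVP, 39.6 kcal/mol at B3LYP/def2-SVP, 46.0 kcal/mol at M06-2X/def2-TZVP and 42.6 kcal/mol at ωB97M-V/def2-TZVP.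

Next, the reaction energies, in the same order of levels. At the level of the geometries the calculation gives a -72.0 kcal/mol reaction energy in electronic energy between the minima at the two ends of the path at B3LYP-D3(BJ)/def2-SVP in the gas phase. The next level in line gives a -71.1 kcal/mol reaction energy in electronic energy between the minima at the two ends of the path at B3LYP/def2-SVP//B3LYP-D3(BJ)/def2-SVP in the gas phase. Then comes a -65.1 kcal/mol reaction energy in electronic energy between the minima at the two ends of the path at M06-2X/def2-TZVP//B3LYP-D3(BJ)/def2-SVP in the gas phase. The remaining level gives a -68.5 kcal/mol reaction energy in electronic energy between the minima at the two ends of the path at ωB97M-V/def2-TZVP//B3LYP-D3(BJ)/def2-SVP in the gas phase.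

Now the shifts of the barrier, one level at a time. By the calculation, in electronic energy in the gas phase, the change from B3LYP-D3(BJ)/def2-SVP to B3LYP/def2-SVP//B3LYP-D3(BJ)/def2-SVP moves the barrier, counted from the minimum at the reactant end of the path, by 0.3 kcal/mol, which counts as about the same. I move on: in electronic energy in the gas phase, the change from B3LYP-D3(BJ)/def2-SVP to M06-2X/def2-TZVP//B3LYP-D3(BJ)/def2-SVP raises the barrier, counted from the minimum at the reactant end of the path, by 6.7 kcal/mol. One level remains: in electronic energy in the gas phase, the change from B3LYP-D3(BJ)/def2-SVP to ωB97M-V/def2-TZVP//B3LYP-D3(BJ)/def2-SVP raises the barrier, counted from the minimum at the reactant end of the path, by 3.3 kcal/mol.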